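I start with what the forecaster could see. The structures, the bonds that change, the level and the medium were open to it. Every number of the calculation was closed to it. So I put myself in the same seat and read the drawing.

The reaction as drawn: `CO[CH:9]=[C:3]=O.CC(C)[C:6](C)=[C:2]=O>>CO[C@H:9]1[C:3](=O)[C@:6](C)(C(C)C)[C:2]1=O`.

As drawn, from left to right, this step is a [2+2] cycloaddition of two ketenes to a cyclobutane-1,3-dione.

Partner A is `CO[CH:9]=[C:3]=O`, which bears C3 and C9, and partner B is `C[C:6](=[C:2]=O)C(C)C`, which bears C2 and C6.

I read the atoms one at a time. C9 carries a hydrogen and the methoxy group. C3 is the carbonyl carbon next to it. C6 carries a methyl and an isopropyl group. C2 is the carbonyl carbon next to that. The new connections cross over: C9-C2 forms, and C3-C6 forms. C9-C3 drops to a single bond, and C6-C2 drops to a single bond. The drawn product has a four-membered ring with two ketone groups. Each carbonyl carbon keeps its oxygen. That much is settled by the drawing alone.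

Now the forecaster's line of thought, as briefly as I can tell it. The forecaster reasoned that the two molecules would play complementary roles. It expected one to supply a nucleophilic terminal carbon and the other an electrophilic carbonyl carbon. The forecaster thought C6 would be the more nucleophilic terminus, with its two electron-releasing groups. It judged C3 to be the more accessible and more electrophilic carbonyl carbon. The forecaster concluded that C3-C6 should be well advanced at the saddle point. It expected C9-C2 to lag behind. The forecaster thought C2 would be shielded by the two alkyl groups on C6. For the height, it expected those groups to raise the barrier somewhat above that of unsubstituted ketene pairs. The forecaster judged the step to be strongly exothermic. It reasoned that two weak cumulated systems would give way to two new single bonds and two ordinary ketone carbonyls. The forecaster concluded that the saddle point should sit early on the path.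

I leave the forecast there and turn to the calculation. I take the geometry of the saddle point before anything else.

The optimised structure has a C9-C2 distance of 1.78 Å at the transition state. For that distance, the forecast of 2.55 Å for C9-C2 is 0.77 Å longer than the calculated value.

The other new bond stands at a C3-C6 distance of 2.91 Å. The forecast of 2.00 Å for C3-C6 is 0.91 Å shorter than the calculated value.

I want the finished ring beside these. It has a C9-C2 distance of 1.55 Å at the product end of the path and a C3-C6 distance of 1.55 Å.

Distances alone do not finish the job. I need one more measure. By bond order is meant the Wiberg bond order in the IAO basis, by charge the IAO charge, at B3LYP-D3(BJ)/def2-SVP.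

For the two new bonds I read a bond order of 0.58 for C9-C2 at the transition state and a bond order of 0.08 for C3-C6. The two old cumulated double bonds come next, with a bond order of 1.24 for C9-C3 and a bond order of 1.51 for C6-C2. C9-C2 has covered 64% of the way to its product bond order, and C3-C6 has covered 7% of the way to its product bond order. The two forming bonds have made 36% of their change in bond order on average.

Where on the path does that put the saddle point? The blind forecast that the transition state would be early holds: the transition state is early. C9-C2 is further along than C3-C6 at the transition state. The forecast that C3-C6 would lead and C9-C2 would lag does not hold.

Next I ask about the electrons. Which orbital gap is the narrower? The gap from the HOMO of partner A to the LUMO of partner B at B3LYP-D3(BJ)/def2-SVP, 5.4 eV, is larger than the gap from the HOMO of partner B to the LUMO of partner A at B3LYP-D3(BJ)/def2-SVP, 4.3 eV. And where has the charge gone? Partner A has given up 0.38 e of charge at the transition state, and partner B has taken up 0.38 e of charge at the transition state. The forecast that partner B would act as the nucleophile, through C6, does not hold.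

I check this on the atoms of the new bond. I set C9 with a charge of -0.16 e at the reactant end of the path beside C9 with a charge of -0.04 e at the transition state. Then I set C2 with a charge of 0.40 e at the reactant end of the path beside C2 with a charge of 0.25 e at the transition state.

Energies now. Energies are given in electronic energy at M06-2X/def2-TZVP//B3LYP-D3(BJ)/def2-SVP in the gas phase, unless something else is named, and a barrier is counted from the separated molecules.

I begin with the step as a whole. It comes to a reaction energy in electronic energy between the separate, relaxed molecules of the two sides at M06-2X/def2-TZVP//B3LYP-D3(BJ)/def2-SVP in the gas phase that comes to -33.3 kcal/mol.

Then I ask what it costs to reshape the two molecules for the saddle point. The electronic distortion energy of partner B at B3LYP-D3(BJ)/def2-SVP in the gas phase, 26.9 kcal/mol, is larger than that of partner A, 9.1 kcal/mol. Against that cost stands an electronic interaction energy of -23.0 kcal/mol between the two distorted partners at the transition state at B3LYP-D3(BJ)/def2-SVP in the gas phase.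

Two barriers remain. The calculation gives a barrier in electronic energy above the separated molecules at B3LYP-D3(BJ)/def2-SVP in the gas phase that comes to 12.9 kcal/mol. Then comes a barrier in electronic energy above the separated molecules at M06-2X/def2-TZVP//B3LYP-D3(BJ)/def2-SVP in the gas phase that comes to 18.3 kcal/mol. The blind forecast of 24.0 kcal/mol for the barrier in electronic energy above the separated molecules at M06-2X/def2-TZVP//B3LYP-D3(BJ)/def2-SVP in the gas phase lies 5.7 kcal/mol over the calculated value.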